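On seeing `C(CCC)CCC[N:1](Cc1[nH]c2ccccc2n1)CCC[CH2:2][Br:6]>>C(c1[nH]c2ccccc2n1)[N+:1]1([CH2:2]CCC1)CCCCCCC.[Br-:6]`, the forecaster thought of two neutral groups turning into a cation and an anion, with nothing in the gas phase to shelter the growing separation of charge. The step is a displacement of bromide by an amine of the same chain, which closes a ring.

In the reactant `C(CCCCC)C[N:1](Cc1[nH]c2c(n1)cccc2)CCC[CH2:2][Br:6]`, N1 carries a heptyl chain, a methylene link to the benzimidazole ring and a four-carbon chain whose terminal carbon C2 holds Br6. The products are the cation `c1cccc2nc([nH]c21)C[N+:1]1([CH2:2]CCC1)CCCCCCC`, with the formal positive charge on N1, and bromide `[Br-:6]`. The cation holds a saturated five-membered ring. Two bonds change: N1-C2 forms and C2-Br6 breaks.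

The forecaster reasoned that the charge separation should weigh on the barrier. It reasoned that the four-carbon tether should hold the nitrogen lone pair near C2 at little cost. The forecaster judged bromide a good leaving group and the amine fairly electron-rich, while it thought the heteroaryl methyl group would reduce the nucleophilicity only slightly. The forecaster pictured nitrogen attacking C2 from the back, but it reasoned that the ring closure should bend that approach somewhat away from a collinear line. The forecaster thought the acidic ring hydrogen on nitrogen could reach toward the departing bromide and stabilise it through a weak contact. It thought the aromatic ring could polarise to stabilise the ion pair. The forecaster expected the gas phase to make the transition state late, with much of the charge developed. It pictured the carbon-bromine bond stretched well past its normal length and the new bond to nitrogen fairly short.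

Now the calculation. Behind both energies and geometries stands OrbMol v2, a neural network potential. Values are gas-phase electronic energy, measured from the path's first minimum.

The climb comes out as a barrier of 22.0 kcal/mol. The blind forecast of 23.0 kcal/mol for the barrier lay 1.0 kcal/mol too high. The step as drawn comes with a -9.9 kcal/mol reaction energy between the minima at either end, the products lying together as an ion pair. A single initial conformer lies behind the barrier.

Geometry next, beginning with the bond that breaks. The optimised structures have C2-Br6 of length 1.95 Å at the path's start. Against that stands C2-Br6 at 2.43 Å in the transition structure. The forecast of 2.55 Å for C2-Br6 proved 0.12 Å too long.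

Bond orders are Wiberg's, by GFN2-xTB. The saddle point carries a C2-Br6 bond order of 0.58 in the transition structure, beside an N1-C2 bond order of 0.30. By these bond orders, the transition state lies earlier than the forecaster expected.

Then the bond that forms. Here the computation yields an N1-C2 separation of 1.51 Å in the path's last minimum. Its counterpart is N1-C2 at 2.06 Å in the transition structure. The guess of 2.08 Å for N1-C2 ended up 0.02 Å too long. The potential aims to copy ωB97M-V in def2-TZVPD.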